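Take the step as drawn, `O=[C:3]=[CH:7]Br.N#Cc1cccc([CH:1]=[O:8])c1>>N#Cc1cccc([C@@H:1]2[C@@H:7](Br)[C:3](=O)[O:8]2)c1`, and start with what sits on the reacting atoms. On the left stand two molecules. One of them, `O=[C:3]=[CH:7]Br`, is bromoketene. Its C3 is the central carbon, with two double bonds, one to its oxygen and one to C7, and it carries no other group. What does C7 carry? One bromine and one hydrogen, and that bromine stays on C7 from left to right. The other molecule, `N#Cc1cccc([CH:1]=[O:8])c1`, is a benzaldehyde. Its C1 carries one hydrogen and the benzene ring, and it holds O8 by a double bond. O8 carries nothing else. Where is the cyano group? On the benzene ring, meta to C1, with one ring carbon between the two points of attachment. The step drawn here, read from left to right, is a [2+2] cycloaddition of a ketene with a carbonyl compound to a beta-lactone.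

Which bonds have to change? Read the labels across the arrow. C7 of the ketene meets C1 of the aldehyde, and the new bond C7-C1 forms. C3 meets O8, and the new bond C3-O8 forms. So two bonds form, and none breaks. C7-C3 drops to a single bond, and C1-O8 drops to a single bond. C7 and C3 stay joined, and so do C1 and O8. Count the bonds at C3: on the left two double bonds, on the right a double bond to its oxygen and single bonds to C7 and O8. At C1 the double bond to O8 gives way to single bonds to O8 and C7.

What comes out? The product, `N#Cc1cccc([C@H:1]2[O:8][C:3](=O)[C@@H:7]2Br)c1`, is a lactone with a four-membered ring. Go round that ring and you pass C1, C7, C3 and O8, and so back to C1. C1 keeps its hydrogen and the benzene ring, C7 keeps its hydrogen and the bromine, and C3 keeps its oxygen as the lactone carbonyl. C1 and C7 are stereocentres, each with four different groups, and the product is drawn as one stereoisomer. The cyano group keeps its place meta to C1.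

A bond's progress is the share made of its change in Wiberg bond order from end to end of the path; the energies, electronic, in the gas phase, at B3LYP-D3(BJ)/def2-SVP, count from the complex of the two partners. 18.8 kcal/mol is the barrier, -24.8 kcal/mol the reaction energy. The saddle point in numbers: C7-C1 2.54 Å (bond order 0.22) and C3-O8 1.63 Å (bond order 0.57). 38%: so far, on the mean, the two forming bonds have come at the saddle point; over 342 steps of the class, computed alike, the median is 34%, and the middle eight tenths run from 29% to 41%: this step lies inside that span. Halved at the median of their reaction energies, -30.7 kcal/mol, these steps show a median of 32% at the saddle points of the more downhill half and of 36% in the other half: in this class the two halves do not part clearly; this step is of the less downhill half. Taken class by class, 87 classes computed alike: the classes' saddle points lie at a median of 27% in the third with the most downhill median reaction energies (-107.9 kcal/mol to -31.5 kcal/mol), 39% in the middle third, 51% in the third at the uphill end (-9.5 kcal/mol to +39.7 kcal/mol); this step's class, at -30.7 kcal/mol, belongs to the middle third; for related steps textbooks know this direction, the more downhill the earlier the saddle point, as the Hammond postulate.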